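Which bonds have to be made and broken in `C[Si:2](C)(C)[O:6]/[CH:7]=[CH:4]\[C:9](c1ccncc1)=[O:5]>>C[Si:2](C)(C)[O:5]/[C:9](c1ccncc1)=[CH:4]\[CH:7]=[O:6]`? O5-Si2 has to be made and O6-Si2 has to be broken. The step drawn here, read from left to right, is a 1,5-shift of a silyl group between the two oxygens of a silyl enol ether of a 1,3-dicarbonyl compound.

What do you have on the left? Si2 carries three methyl groups, and its fourth bond goes to O6. O6 is bonded to C7, and C7 carries one hydrogen and a double bond to C4. C4 carries one hydrogen as well, along with a single bond to C9. C9 is a ketone carbon: it has a double bond to O5 and bears a pyridine ring, attached through the ring carbon opposite the ring nitrogen. Follow the atoms from O6 through C7, C4 and C9 to O5 and you have a chain of five atoms with an oxygen at each end. Which of the two oxygens carries silicon in the reactant? O6 does, and O5 carries none.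

Is any other molecule involved? No: there is one molecule on the left and one on the right, both neutral as drawn, and both hold the same atoms.

What else changes along the chain? Four bonds change order, and you can read each of them off the two drawings. C9-C4 rises to a double bond. C7-O6 rises to a double bond. O5-C9 drops to a single bond. C4-C7 drops to a single bond. The three methyl groups, the pyridine ring and the two hydrogens stay where they are drawn.

And what is new in the product, `C[Si:2](C)(C)[O:5]/[C:9](=[CH:4]\[CH:7]=[O:6])c1ccncc1`? It has a silyl enol ether oxygen, O5, on C9, which still bears the pyridine ring, and an aldehyde group made up of C7, its hydrogen and O6.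

Counted from the reactant at its lowest located minimum; in this class one molecule passes through the saddle point; all at B3LYP-D3(BJ)/def2-SVP, geometries and harmonic frequencies too, as an ideal gas at 298.15 K and 1 atm. The Gibbs free energy of activation is the electronic barrier plus the changes in zero-point energy and thermal enthalpy, plus the entropy term, which is minus the temperature times the change in entropy. The barrier goes from 11.1 kcal/mol in electronic energy to 13.1 kcal/mol in free energy: by +2.0 kcal/mol. The entropy term alone comes to +2.8 kcal/mol: a single molecule keeps its translation and nearly all its rotation on the way to the saddle point. In the 106 reactions counted for this class the median correction is +1.2 kcal/mol, four in five from +0.4 kcal/mol to +2.2 kcal/mol; here it lies inside that range. For a further reaction of the class: its electronic barrier plus 1.2 kcal/mol, margin 1.0 kcal/mol: enough in at least four of five counted reactions. 11.1 kcal/mol plus 1.2 kcal/mol makes 12.3 kcal/mol; computed: 13.1 kcal/mol; the gap, 0.8 kcal/mol, lies inside the margin.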